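Which bonds have to be made and broken in `C[C:10]1=[CH:5][CH2:3][C:11](C(=O)C(F)(F)F)=[CH:9][CH2:8]1>>C[c:10]1[cH:5][cH:3][c:11](C(=O)C(F)(F)F)[cH:9][cH:8]1.[H][H]`?

One bond has to be made, H3-H8, and two have to be broken, H3-C3 and C8-H8. The step drawn here, read from left to right, is a loss of dihydrogen from a cyclohexa-1,4-diene to an arene. On the left stands one molecule, `C[C:10]1=[CH:5][CH2:3][C:11](C(=O)C(F)(F)F)=[CH:9][CH2:8]1`, a six-membered carbon ring. Its two ring double bonds are C5-C10 and C9-C11, and its four ring single bonds are C3-C5, C3-C11, C10-C8 and C8-C9. On the right stand two molecules, the arene `C[c:10]1[cH:5][cH:3][c:11](C(=O)C(F)(F)F)[cH:9][cH:8]1` and dihydrogen `[H][H]`. In the arene all six of these ring bonds are drawn alike, as aromatic bonds. The reacting carbons C3 and C8 are both ring methylene carbons in the diene: H3 is one of the two hydrogens on C3, and H8 is one of the two hydrogens on C8. In the arene, C3 and C8 each carry a single hydrogen. C3 lies between C5 and C11, and C8 lies between C9 and C10. C11 bears a trifluoroacetyl group, a carbonyl carbon joined to a trifluoromethyl group. C10 bears a methyl group and stands para to C11.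

One set of geometries, optimised at B3LYP-D3(BJ)/def2-SVP, serves both levels; a reaction energy is the difference between the separate, relaxed molecules of the two sides; electronic energies in the gas phase are used throughout. This step's reaction energy reads 0.8 kcal/mol at B3LYP-D3(BJ)/def2-SVP and -0.8 kcal/mol at B3LYP-D3(BJ)/def2-TZVP; the shift is -1.6 kcal/mol; so the reaction energy changes sign with the level. Among the 117 steps counted for this class, the median shift is -1.9 kcal/mol, with eight of ten between -2.1 kcal/mol and -1.6 kcal/mol; this step, one of those counted, lies at the upper end of that span. Given a further step of the class, take 1.9 kcal/mol off the value at B3LYP-D3(BJ)/def2-SVP, and the result estimates that step's reaction energy at B3LYP-D3(BJ)/def2-TZVP, give or take 0.3 kcal/mol (how far that span reaches from its median); it is the shift's spread that the margin measures: how near either level comes to the true value is another matter. For this step the rule yields 0.8 kcal/mol less 1.9 kcal/mol, that is -1.1 kcal/mol; at B3LYP-D3(BJ)/def2-TZVP the calculation gives -0.8 kcal/mol, a gap of 0.3 kcal/mol, inside the margin; the rule aside, 1.6 kcal/mol separates the value at B3LYP-D3(BJ)/def2-SVP from the value at B3LYP-D3(BJ)/def2-TZVP. On the same geometries the more reliable ωB97M-V/def2-TZVP gives this step a reaction energy of +3.7 kcal/mol. In electronic energy the step is therefore uphill, not downhill.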